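`Cl[C:7]([CH:4]=[CH2:6])=[CH2:1].CC(C)C(=O)[CH:2]=[CH2:9]`

Chlorine sits on C7 in `Cl[C:7]([CH:4]=[CH2:6])=[CH2:1]`. C7 is double-bonded to the methylene end C1 and joined to C4, which is double-bonded to the methylene end C6. In `CC(C)C(=O)[CH:2]=[CH2:9]` a carbonyl group stands on C2, and an isopropyl group stands on the carbonyl carbon. C9 is the methylene end of the double bond C9-C2.

What do these two molecules make? The step as drawn closes a ring: `Cl[C:7]([CH:4]=[CH2:6])=[CH2:1].CC(C)C(=O)[CH:2]=[CH2:9]>>CC(C)C(=O)[C@@H:2]1[CH2:1][C:7](Cl)=[CH:4][CH2:6][CH2:9]1`.

The step drawn here, read from left to right, is a Diels-Alder reaction.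

Which bonds change? Two bonds form, C6-C9 and C1-C2. C4-C7 rises to a double bond, and C6-C4, C7-C1 and C9-C2 each drop to a single bond.

What shape do the reacting atoms take at the saddle point? In the optimised structure they form a ring of six atoms. The structure is endo and s-cis, with the oxygen of the carbonyl group on C2 on the same side of its bond to C2 as the double bond C9-C2. This saddle point and the minima on both sides were optimised at B3LYP-D3(BJ)/def2-SVP in gas phase. Each other level that appears is a single point on those structures.

How high is the barrier on these structures, and what energy lies between the two sides? The level is B3LYP-D3(BJ)/def2-SVP in the gas phase, the energies are given in electronic energy and a barrier is counted from the separated molecules, unless something else is named. The calculation gives a barrier of 8.0 kcal/mol at B3LYP-D3(BJ)/def2-SVP in the gas phase, in electronic energy, above the separated molecules. Between the two sides stands a reaction energy of -47.2 kcal/mol at B3LYP-D3(BJ)/def2-SVP in the gas phase, in electronic energy, between the separate, relaxed molecules of the two sides.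

What does the first of the other levels give on the same structures? A single point gives a barrier of 18.9 kcal/mol at B3LYP/6-31G(d)//B3LYP-D3(BJ)/def2-SVP in the gas phase, in electronic energy, above the separated molecules. For the two sides it has a reaction energy of -40.6 kcal/mol at B3LYP/6-31G(d)//B3LYP-D3(BJ)/def2-SVP in the gas phase, in electronic energy, between the separate, relaxed molecules of the two sides. With B3LYP-D3(BJ)/def2-SVP as the reference, B3LYP/6-31G(d)//B3LYP-D3(BJ)/def2-SVP gives a barrier, counted from the separated molecules, that is 10.9 kcal/mol higher, in electronic energy in the gas phase.

And the second of them? This single point yields a barrier of 11.4 kcal/mol at M06-2X/6-31G(d)//B3LYP-D3(BJ)/def2-SVP in the gas phase, in electronic energy, above the separated molecules. The two sides stand at a reaction energy of -52.8 kcal/mol at M06-2X/6-31G(d)//B3LYP-D3(BJ)/def2-SVP in the gas phase, in electronic energy, between the separate, relaxed molecules of the two sides. With B3LYP-D3(BJ)/def2-SVP as the reference, M06-2X/6-31G(d)//B3LYP-D3(BJ)/def2-SVP gives a barrier, counted from the separated molecules, that is 3.4 kcal/mol higher, in electronic energy in the gas phase.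

What remains is the third of them. Here the structures have a barrier of 14.7 kcal/mol at M06-2X/def2-TZVP//B3LYP-D3(BJ)/def2-SVP in the gas phase, in electronic energy, above the separated molecules. Their two sides come out at a reaction energy of -46.4 kcal/mol at M06-2X/def2-TZVP//B3LYP-D3(BJ)/def2-SVP in the gas phase, in electronic energy, between the separate, relaxed molecules of the two sides. With B3LYP-D3(BJ)/def2-SVP as the reference, M06-2X/def2-TZVP//B3LYP-D3(BJ)/def2-SVP gives a barrier, counted from the separated molecules, that is 6.7 kcal/mol higher, in electronic energy in the gas phase.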